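Which bonds have to be made and broken in `C/[N:5]=[C:9](C(F)F)/[CH:2]=[CH:6]\[O:7][Si:8](C)(C)C>>C[N:5](/[C:9](C(F)F)=[CH:2]\[CH:6]=[O:7])[Si:8](C)(C)C`, and what stands on each side of the step? N5-Si8 has to be made and O7-Si8 has to be broken. The step drawn here, read from left to right, is a 1,5-shift of a silyl group from oxygen to nitrogen. The reactant, `C/[N:5]=[C:9](/[CH:2]=[CH:6]\[O:7][Si:8](C)(C)C)C(F)F`, is an open chain of five heavy atoms in the order N5, C9, C2, C6, O7, with a silyl group on the oxygen end. Its nitrogen end is an imine, with a double bond N5-C9, and its oxygen end is a silyl enol ether, with a double bond C2-C6 and a single bond C6-O7. N5 bears a methyl group, C9 a difluoromethyl group, C2 and C6 one hydrogen each, and Si8 three methyl groups. The product, `C[N:5](/[C:9](=[CH:2]\[CH:6]=[O:7])C(F)F)[Si:8](C)(C)C`, is an enamine that ends in an aldehyde. N5 bears the silyl group and the methyl group. N5-C9 drops to a single bond and C9-C2 rises to a double bond. C2-C6 drops to a single bond and C6-O7 rises to a double bond. O7 is the carbonyl oxygen of the aldehyde, bonded to C6 alone, and C6 is the aldehyde carbon, with its one hydrogen. The geometries come from B3LYP-D3(BJ)/def2-SVP and stay the same at both levels; each reaction energy is taken between the reactant and the product, each at its lowest located minimum; all energies are electronic energies in the gas phase. This step's reaction energy is 1.2 kcal/mol at B3LYP-D3(BJ)/def2-SVP and 3.1 kcal/mol at B3LYP-D3(BJ)/def2-TZVP: the reaction energy shifts by +1.9 kcal/mol. For this class (38 counted steps), the shift has a median of +1.5 kcal/mol, eight of ten from +1.1 kcal/mol to +2.2 kcal/mol; this step, one of those counted, lies inside that span. Given a further step of the class, the estimate of the reaction energy at B3LYP-D3(BJ)/def2-TZVP is the value at B3LYP-D3(BJ)/def2-SVP plus 1.5 kcal/mol, allowing 0.7 kcal/mol, as far as that span reaches from the median; the margin is on the shift between the two levels alone, not on how accurate either level is. This step by the rule: 1.2 kcal/mol plus 1.5 kcal/mol comes to 2.7 kcal/mol, where B3LYP-D3(BJ)/def2-TZVP gives 3.1 kcal/mol; the two values lie 0.4 kcal/mol apart, inside the margin; without the median shift the two values lie 1.9 kcal/mol apart.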